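The forecaster thought at once of an alkyl group sliding from nitrogen to the neighbouring oxygen. The drawn structures say as much. In the starting material `C[CH:5](C)[N+:3](C)(C#N)[O-:1]` the nitrogen N3 carries four substituents: the isopropyl carbon C5, a methyl group, a cyano group and the oxide oxygen O1. In the product `C[CH:5](C)[O:1][N:3](C)C#N` the isopropyl group sits on O1, and N3 keeps its methyl group, its cyano group and its link to O1. Only two bonds change in this step. C5-N3 breaks and C5-O1 forms.

The forecaster pictured C5 bridging N3 and O1 in a triangle of the three reacting atoms. It reasoned that such a shift would be electronically awkward, since the migrating carbon should have to keep a share of bonding to both partners while crossing the link between nitrogen and oxygen. The climb was therefore expected to be costly. The forecaster argued that two features of this substrate should ease it. The two methyl groups on C5 were expected to stabilise any positive or radical character on the migrating carbon. The cyano group was thought to weaken the bond from N3 to C5, and the forecaster reasoned that it would also steady the nitrogen fragment as the carbon departs. As to geometry, the forecaster expected C5 to hover at nearly equal distances from both partners, with the new contact to oxygen guessed as the slightly tighter of the two. The forecaster judged that breaking and making would be in balance at the saddle point, so that the transition state should be central.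

Now to the computed geometry, starting with the bond that has to go. The optimised starting material has C5-N3 at 1.58 Å at the reactant end of the path, and the saddle point shows C5-N3 at 1.99 Å at the transition state. On this distance, the forecast of 2.05 Å for C5-N3 was 0.06 Å too long, which counts as a hit. The other leg of the triangle is the contact to oxygen. The calculation finds C5-O1 at 2.09 Å, on its way to C5-O1 at 1.44 Å at the product end of the path. The blind forecast of 2.00 Å for C5-O1 at the transition state was 0.09 Å too short, which counts as a hit. The guess that the contact to oxygen would be the tighter one does not hold, however: C5-N3 is the shorter at the saddle point.

Distances alone do not tell how much bonding is left, and for that a definition is needed: by bond order is meant the Wiberg bond order in the IAO basis, by charge the IAO charge, at B3LYP-D3(BJ)/def2-SVP. By that count the saddle point has C5-N3 with a bond order of 0.37 at the transition state and C5-O1 with a bond order of 0.24. Set against the end points, C5-N3 has covered 55% of the way to its product bond order, while C5-O1 has covered 19% of the way to its product bond order. Over both bonds, the two forming and breaking bonds have made 37% of their change in bond order on average. Regarding where the saddle point lies along the way, the blind forecast that the transition state would be central does not hold: the transition state is early.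

What remains is the height of the climb and what the step pays back. For the energies, the level is ωB97M-V/def2-TZVP//B3LYP-D3(BJ)/def2-SVP in the gas phase and the energies are given in electronic energy, unless something else is named; a barrier is counted from the minimum at the reactant end of the path. The rearrangement comes with a reaction energy of -28.2 kcal/mol in electronic energy between the minima at the two ends of the path at ωB97M-V/def2-TZVP//B3LYP-D3(BJ)/def2-SVP in the gas phase. Getting over the top means a 45.3 kcal/mol barrier in electronic energy above the minimum at the reactant end of the path at ωB97M-V/def2-TZVP//B3LYP-D3(BJ)/def2-SVP in the gas phase. For this number, the blind forecast of 38.0 kcal/mol for the barrier in electronic energy above the minimum at the reactant end of the path at ωB97M-V/def2-TZVP//B3LYP-D3(BJ)/def2-SVP in the gas phase was 7.3 kcal/mol too low.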